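Notes to self on a fragmentation step. What the forecaster could see: the drawn structures, the list of bonds that change, the level and the medium. What stayed hidden from it: every number of the calculation.

The structures first. The reactant is `C=CNOCO`, with labels `C=[CH:4][NH:2][O:3][CH2:6]O`. C4 is the vinyl carbon bonded to N2, N2 is bonded to O3, O3 to C6, and C6 carries a hydroxyl group and H6. The products are `[H]/[N:2]=[O+:3]\[CH-:6]O` and `C=[CH2:4]`. Reading one side against the other, C6-H6 breaks, C4-H6 forms, and N2-C4 breaks. The fragment left over is drawn with a positive formal charge on O3 and a negative one on C6.

Now the forecast. The forecaster reasoned that H6 would travel across a cyclic array of C4, N2, O3, C6 and H6. It reasoned that the angle at the moving hydrogen should be sharply bent in such an array, and that this should push the barrier up. The forecaster argued that the loss of the sigma bond between nitrogen and carbon should add to the cost. The forecaster judged that a charge-separated product from an ordinary closed-shell reactant should make the step cost energy overall. From that it inferred a transition state that should come late. The hydrogen was expected to sit closer to C4 than to C6 at the saddle point, with the bond to C6 expected to be clearly stretched.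

On to the optimised saddle point, geometry first. It is characterised by a single imaginary frequency of 525i cm-1. For the new bond to hydrogen, the structure has C4-H6 at 1.18 Å at the transition state, to be set beside C4-H6 at 1.10 Å at the product end of the path. The blind forecast of 1.32 Å for C4-H6 at the transition state was 0.14 Å too long, which counts as a hit. The bond that gives H6 away starts as C6-H6 at 1.11 Å at the reactant end of the path and appears as C6-H6 at 1.73 Å at the transition state. On that distance, the forecast of 1.48 Å for C6-H6 was 0.25 Å too short. The third bond goes from N2-C4 at 1.39 Å at the reactant end of the path to N2-C4 at 1.99 Å at the transition state.

How far has each bond come? A convention to fix beforehand: by bond order is meant the Wiberg bond order in the IAO basis, by charge the IAO charge, at B3LYP-D3(BJ)/def2-SVP. In these terms, C4-H6 has covered 78% of the way to its product bond order at the transition state, and C6-H6 has covered 79% of the way to its product bond order. For the bond between nitrogen and carbon, N2-C4 has covered 61% of the way to its product bond order. As an overall measure, on average the three forming and breaking bonds stand at 72% of their change in bond order. Regarding where the saddle point lies along the path: the blind forecast that the transition state would be late holds: this is a late transition state.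

Charges, for later reference, always as a pair. N2 goes from N2 with a charge of -0.15 e at the reactant end of the path to N2 with a charge of -0.30 e at the transition state. C4 goes from C4 with a charge of -0.04 e at the reactant end of the path to C4 with a charge of -0.18 e at the transition state.

Energies come at the end. Convention for these: the level is ωB97M-V/def2-TZVP//B3LYP-D3(BJ)/def2-SVP in the gas phase and the energies are given in electronic energy, unless something else is named; a barrier is counted from the minimum at the reactant end of the path. Between the two ends, the calculation gives a reaction energy in electronic energy between the minima at the two ends of the path at ωB97M-V/def2-TZVP//B3LYP-D3(BJ)/def2-SVP in the gas phase that comes to 58.8 kcal/mol. The climb to the saddle point comes out as a barrier in electronic energy above the minimum at the reactant end of the path at ωB97M-V/def2-TZVP//B3LYP-D3(BJ)/def2-SVP in the gas phase that comes to 86.3 kcal/mol. The blind forecast of 50.0 kcal/mol for the barrier in electronic energy above the minimum at the reactant end of the path at ωB97M-V/def2-TZVP//B3LYP-D3(BJ)/def2-SVP in the gas phase was 36.3 kcal/mol too low.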